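For the step drawn here, what do the forming and breaking bonds look like at the saddle point, and how large is the barrier?

The structures as drawn are `c1cc(ccc1)Cn1cnc2n(c[n:9]/c(c21)=N\[H])C.[CH2:5](C=C)[Br:4]>>[n+:9]1(cn(C)c2ncn(Cc3ccccc3)c2/c1=N/[H])[CH2:5]C=C.[Br-:4]`. The substrate has a six-membered ring fused to a five-membered ring. The six-membered ring carries an imine group and a methylated ring nitrogen, and the five-membered ring carries a benzyl group on nitrogen. N9 is a ring atom with no substituent. One neighbour of N9 is the ring carbon bearing the imine group, and the other is a ring carbon with one hydrogen, itself bonded to the methylated nitrogen. In the allyl bromide, C5 carries Br4, two hydrogens and a vinyl group.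

The bond N9-C5 forms and the bond C5-Br4 breaks. Two neutral reactants give a cation and a bromide anion. In the product, N9 bears the allyl group and a formal positive charge. The drawing shows a substitution of halide by a pyridine-type ring nitrogen.

From these structures the forecaster reasoned that N9 should be unusually nucleophilic. It reasoned that the methylated ring nitrogen and the imidazole ring should push electrons toward N9. The forecaster thought that the neighbouring alkene and a good leaving group should also lower the barrier. It expected a small free energy correction for an associated pair. The forecaster reasoned that a strong nucleophile should make the transition state somewhat earlier than for weak amines. It argued that charge separation should still demand stretching of C5-Br4. It expected N9-C5 to be clearly longer than the final bond at the saddle point.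

Now the geometry. GFN2-xTB supplied both the charges and the Wiberg bond orders. In the calculation, the allyl bromide has C5-Br4 at 1.96 Å at the path's start. The computed saddle point has N9-C5 of length 1.94 Å and C5-Br4 at 2.58 Å in the transition structure. Its two reacting bonds carry a bond order of 0.37 for N9-C5 and a bond order of 0.43 for C5-Br4. The product has N9-C5 at 1.50 Å at the product end. For the forming bond, the blind guess of 2.05 Å for N9-C5 at the saddle point ended up 0.11 Å too long. The forecast of 2.40 Å for C5-Br4 turned out 0.18 Å too short.

How high is the barrier? Both geometries and energies were produced by a neural network potential named OrbMol v2. The zero is the complex of both partners, with gas-phase free energy (298 K and 1 atm, low modes after Grimme), where nothing else is named. The calculation arrives at a barrier that comes to 32.3 kcal/mol. The blind guess of 17.0 kcal/mol for the barrier turned out 15.3 kcal/mol too low. The path was followed from a single initial conformer. The potential stands in for ωB97M-V/def2-TZVPD.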